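How much of the new ring exists at the saddle point, and what does it cost to get there? On the board we have `C[N-:7][N+:4]#[C:9]C#N.c1csc([CH:2]=[O:1])c1>>C[N:7]1[N:4]=[C:9](C#N)[O:1][C@H:2]1c1cccs1`. The step drawn here, read from left to right, is a 1,3-dipolar cycloaddition of a nitrile imine to a carbonyl group. Partner A is `C[N-:7][N+:4]#[C:9]C#N`, which bears N4, N7 and C9, and partner B is `[O:1]=[CH:2]c1cccs1`, which bears O1 and C2.

Let us read the structures. N7 carries a methyl group and a formal negative charge, and N4 a formal positive charge. C9 carries the cyano group. On the other side, C2 is the aldehyde carbon, attached to a five-membered ring that contains sulfur. Two bonds form: C9-O1 and N7-C2. They close a new five-membered ring through N7, N4, C9, O1 and C2. O1-C2 drops to a single bond. C9-N4 is drawn triple on the left and double on the right.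

That leaves us with open questions. Does anything intermediate lie on the way? How far apart are the reacting atoms at the top, and how much bonding is there?

The optimised saddle point has C9-O1 at 1.97 Å and N7-C2 at 2.25 Å at the transition state. For scale, the finished ring has C9-O1 measuring 1.37 Å at the product end of the path and N7-C2 measuring 1.49 Å. Lengths are one measure of progress, and bond orders are another. Here the bond orders are of Wiberg's kind, in the IAO basis and the charges are IAO charges, at B3LYP-D3(BJ)/def2-SVP. The bond order of N7-C2 at the transition state, 0.24, is smaller than that of C9-O1, 0.31. On average the two forming bonds stand at 28% of their change in bond order at the transition state. What about the bonds already present? The structure carries a C9-N4 bond order of 1.86, an O1-C2 bond order of 1.54 and an N7-N4 bond order of 1.50. Where does this place the top between the two ends? The saddle point is early, and the path runs in one stage.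

Now for the height of the climb. Note that what follows is electronic energy at M06-2X/def2-TZVP on geometries from B3LYP-D3(BJ)/def2-SVP in the gas phase, with each barrier counted from the complex of the two partners, wherever nothing else is named. We find a 16.7 kcal/mol barrier at M06-2X/def2-TZVP//B3LYP-D3(BJ)/def2-SVP in the gas phase, in electronic energy, above the complex of the two partners.

What does it cost to bend each partner into shape? The electronic distortion energy of partner A at B3LYP-D3(BJ)/def2-SVP in the gas phase, 18.5 kcal/mol, is larger than that of partner B, 4.1 kcal/mol. Between the bent partners the calculation has an electronic interaction energy of -16.8 kcal/mol between the two distorted partners at the transition state at B3LYP-D3(BJ)/def2-SVP in the gas phase.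

And where does the step end? The ring closes with a -43.3 kcal/mol reaction energy at M06-2X/def2-TZVP//B3LYP-D3(BJ)/def2-SVP in the gas phase, in electronic energy, between the minima at the two ends of the path.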